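Look first at what stays the same on both sides of the step: a five-membered ring with one oxygen and a methyl group, sharing one carbon with a six-membered ring that carries a methylated nitrogen. That frame meets a manganese complex, and here is the whole step: `C[C@@H]1C[C:2](=[O:4])C2(CCN(C)CC2)O1.[MnH:5]<-1<-2(<-[C-]#[O+])(<-[P:6](CC[NH:7]2CC[P:8]1(C)C)(C)C)<-[C-]#[O+]>>C[C@@H]1C[C@H:2]([O-:4])C2(CCN(C)CC2)O1.[Mn+:5]<-1<-2(<-[C-]#[O+])(<-[NH:7](CC[P:8]1(C)C)CC[P:6]2(C)C)<-[C-]#[O+]`

In kind, the step is a hydride transfer from manganese to a carbonyl carbon, which gives an ion pair. An arrow in the drawing is a bond whose two electrons come from the ligand. The structures and energies were obtained with a neural network potential, OrbMol v2.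

What sits on the metal? In the starting complex Mn5 holds two carbon monoxide ligands and an amine pincer with two dimethylphosphino arms. Read the drawing with care and you find N7 between P6 and P8, with a two-carbon bridge on each side, and these bridges close two five-membered rings that share the Mn5-N7 bond. Mn5 also carries H5 in the reactant form. On the organic partner, C2 is the ketone carbon, bonded to O4 and sitting next to the shared ring carbon.

Which atoms move? In the drawing C2-H5 forms while Mn5-H5 breaks. In the product form, O4 carries a negative charge and Mn5 a positive one, and C2 has gained a defined configuration, alongside the one the ring carbon with the methyl group holds throughout.

Now for what the drawing leaves open. Does H5 part from the metal entirely? The drawing omits it, but at the end H5 is still held by Mn5 as well. What becomes of H7, the hydrogen on N7? H7 stays on N7, and at the end it holds O4 in an ion pair, and its own move was not followed. Do the partners begin apart or together? The two drawn molecules lie together as a single complex at the start. And the spin? All three points were computed as singlets.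

Now take the shape at the three points. No bond lengths are given for the start and the end, as too few were checked. That leaves the saddle point, and you begin with the travelling hydrogen. C2-H5 is 1.64 Å in the transition structure, and at the saddle point Mn5-H5 reads 1.73 Å. Then turn to the other end of the partnership. At the transition state N7-H7 comes to 1.03 Å, and at the saddle point O4···H7 comes to 1.99 Å. O4-C2 is 1.24 Å at the saddle. Last comes the frame around the metal. Mn5-N7 is 2.14 Å at the saddle, and Mn5-P8 stands at 2.28 Å in the transition state. Mn5-P6 is 2.24 Å in the transition state.

What does the step cost you? OrbMol v2 was fitted to ωB97M-V/def2-TZVPD, and a small network trained at this level on similar steps corrected the electronic energies. Zero-point energy is left out of the electronic energies, and a hydrogen moves in this step. The zero is the first minimum, in gas-phase electronic energy. The step demands a climb of 11.2 kcal/mol to the saddle point. The start is one located arrangement of the partners, in one conformer, which need not be the lowest. Counted from the start, the final form is 6.9 kcal/mol higher. This is a single step of the cycle, from a complex treated as already formed.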